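`Fc1cccc([C:9]#[N+:2][O-:1])c1.COC(=O)[C:3]#[C:4]C(F)(F)F`

A phenyl ring with a fluorine meta to its point of attachment sits on C9 of `Fc1cccc([C:9]#[N+:2][O-:1])c1`; C9 is joined by a triple bond to N2, which carries a formal positive charge and is bonded to O1, which carries a formal negative charge. The other molecule, `COC(=O)[C:3]#[C:4]C(F)(F)F`, has its carbon-carbon triple bond between C3 and C4: C3 bears a methyl ester group through the carbonyl carbon, and C4 bears a trifluoromethyl group. The right side holds one molecule, the isoxazole `COC(=O)[c:3]1[c:9](-c2cccc(F)c2)[n:2][o:1][c:4]1C(F)(F)F`. As drawn, from left to right, this step is a 1,3-dipolar cycloaddition of a nitrile oxide to an alkyne. Two bonds form. C9-C3 links the aryl-bearing carbon to the ester-bearing carbon, and O1-C4 links the terminal oxygen to the carbon that bears the trifluoromethyl group. The product ring has five atoms, in the order O1, N2, C9, C3, C4. Of the bonds on the left, none disappears as a connection between two atoms. Neither of the two triple bonds that the reacting atoms carry on the left stands in the product ring. The formal charges on N2 and O1 are gone as well, and the product is drawn with no charge on any atom. C9, C3 and C4 each have two neighbours on the left and three on the right, and O1 has one neighbour on the left and two on the right. The connectivity places the ester group on the ring carbon between C9 and C4, and the trifluoromethyl group on the ring carbon bonded to O1. The geometries come from B3LYP-D3(BJ)/def2-SVP and stay the same at both levels; the comparison is of electronic energies in the gas phase; a reaction energy is the difference between the separate, relaxed molecules of the two sides. From B3LYP-D3(BJ)/def2-SVP to B3LYP-D3(BJ)/def2-TZVP this step's reaction energy goes from -83.8 kcal/mol to -76.0 kcal/mol; that is a shift of +7.8 kcal/mol. For this class (231 counted steps), shifts run from +5.4 kcal/mol to +7.7 kcal/mol in eight cases of ten, with a median of +6.5 kcal/mol; this step is among those counted and lies over that span. For a further step of this class, the class's rule gives that step's reaction energy at B3LYP-D3(BJ)/def2-TZVP as the one at B3LYP-D3(BJ)/def2-SVP plus 6.5 kcal/mol, give or take 1.2 kcal/mol, that span's farthest reach from its median; the margin tells how well the one level can stand in for the other in this class, not how accurate either is. Applied to this step, the rule turns -83.8 kcal/mol into -77.3 kcal/mol (plus 6.5 kcal/mol), against -76.0 kcal/mol at B3LYP-D3(BJ)/def2-TZVP; the difference, 1.3 kcal/mol, is outside the margin. This step's reaction energy is better taken from ωB97M-V/def2-TZVP, which on the same geometries gives -87.7 kcal/mol.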